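`Fc1cc(F)cc([C:8]([S:1][CH2:6][CH:9]=[CH2:7])=[CH2:4])c1`

Student: If I quote a barrier for this rearrangement, how far does the number depend on the level I name with it?

Tutor: Begin with the bonds. C4-C7 forms and S1-C6 breaks. Around them the drawn structures shift their double bonds: C8-S1 rises to a double bond, C6-C9 rises to a double bond, C4-C8 drops to a single bond, and C9-C7 drops to a single bond. You can read all of this in `Fc1cc(F)cc([C:8]([S:1][CH2:6][CH:9]=[CH2:7])=[CH2:4])c1>>Fc1cc(F)cc([C:8](=[S:1])[CH2:4][CH2:7][CH:9]=[CH2:6])c1`. The reactant `[CH2:7]=[CH:9][CH2:6][S:1][C:8](=[CH2:4])c1cc(F)cc(F)c1` carries an allyl group on sulfur and a methylene end on C8, the carbon that also bears the difluorophenyl ring. The product `[CH2:6]=[CH:9][CH2:7][CH2:4][C:8](=[S:1])c1cc(F)cc(F)c1` has the carbon chain joined through C4 and C7, with sulfur doubly bonded to C8. At the saddle point the reacting atoms S1, C6, C9, C7, C4 and C8 form a ring of six atoms, in a boat shape.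

The saddle point and the minima on both sides were optimised at B3LYP-D3(BJ)/def2-SVP; each other level is a single point on those geometries. Two questions are open. How high is the barrier at each level? And which way, and by how much, does each level differ from the geometry's own?

A word on conventions: unless something else is named, an energy here is an electronic energy at B3LYP-D3(BJ)/def2-SVP in the gas phase, and a barrier is counted from the reactant at its lowest located minimum.

For the heights, the barrier in electronic energy above the reactant at its lowest located minimum in the gas phase, always with the saddle point and the minima on both sides as optimised at B3LYP-D3(BJ)/def2-SVP, comes to 24.3 kcal/mol at B3LYP-D3(BJ)/def2-SVP, 25.4 kcal/mol at B3LYP/def2-SVP, 23.6 kcal/mol at B3LYP-D3(BJ)/6-31G(d), 25.4 kcal/mol at B3LYP-D3(BJ)/def2-TZVP and 31.4 kcal/mol at ωB97X-D/6-311+G(d,p).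

What of the dispersion term within the geometry's own level? There, at B3LYP-D3(BJ)/def2-SVP, in electronic energy, the D3(BJ) dispersion term lowers the barrier, counted from the reactant at its lowest located minimum, by 1.1 kcal/mol.

Now the shifts, taking the basis sets in turn and then the remaining level. With the Pople-type basis, set against B3LYP-D3(BJ)/def2-SVP, B3LYP-D3(BJ)/6-31G(d)//B3LYP-D3(BJ)/def2-SVP moves the barrier, counted from the reactant at its lowest located minimum, by 0.6 kcal/mol, which counts as about the same, both in electronic energy in the gas phase. With the triple-zeta basis, set against B3LYP-D3(BJ)/def2-SVP, B3LYP-D3(BJ)/def2-TZVP//B3LYP-D3(BJ)/def2-SVP raises the barrier, counted from the reactant at its lowest located minimum, by 1.2 kcal/mol, both in electronic energy in the gas phase. Finally, set against B3LYP-D3(BJ)/def2-SVP, ωB97X-D/6-311+G(d,p)//B3LYP-D3(BJ)/def2-SVP raises the barrier, counted from the reactant at its lowest located minimum, by 7.2 kcal/mol, both in electronic energy in the gas phase.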